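What the forecaster could see was the drawing, with the bonds that change marked: `CO[C:7](=O)[C@@:8]1(C)[CH:4]=[CH:5][C:6](c2ccccn2)=[CH:2]1>>CO[C:7](=O)[C@H:2]1[C:8](C)=[CH:4][CH:5]=[C:6]1c1ccccn1`. What it could not see was any energy or any distance at the transition state. The reactant holds a five-membered carbon ring. C8 is its one saturated ring carbon and carries a methyl group and the ester group, whose carbonyl carbon is C7. Double bonds join C4 to C5 and C6 to C2, and C6 carries the pyridyl group. On the product side C7 is bonded to C2, which also keeps its hydrogen, and C8 keeps its methyl group.

As drawn, from left to right, this step is a [1,5]-sigmatropic shift of an acyl group around a cyclopentadiene ring.

C7-C8 breaks and C7-C2 forms. C8-C4 rises to a double bond, and C6-C5 rises to a double bond. C2-C6 drops to a single bond, and C5-C4 drops to a single bond.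

The forecaster pictured C7 passing over the ring edge from C8 to C2 in a bridged arrangement. It reasoned that the carbonyl carbon could accept electron density from the ring on the way. The forecaster expected this group to migrate more easily than a methyl group and less easily than a hydrogen. The barrier should lie between those two cases. The forecaster expected C7-C8 to be stretched a long way at the transition state and C7-C2 to be slightly longer still. The forecaster judged the transition state central, since the two partial bonds should be of similar length and the ring should be only partly changed.

Now to the saddle point, which has a single imaginary frequency of 608i cm-1. Take the bond to the old ring carbon. The optimised structures have a C7-C8 distance of 1.53 Å at the reactant end of the path and a C7-C8 distance of 1.88 Å at the transition state. The forecast of 2.12 Å for C7-C8 is 0.24 Å longer than the calculated value. The bond being made comes next. Here the optimised structures have a C7-C2 distance of 1.52 Å at the product end of the path and a C7-C2 distance of 1.89 Å at the transition state. The forecast of 2.20 Å for C7-C2 is 0.31 Å longer than the calculated value.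

Distances are one measure of a bond and electron sharing is another. The charges are IAO charges and the bond orders are of Wiberg's kind, in the IAO basis, at B3LYP-D3(BJ)/def2-SVP. On that count the saddle point has a bond order of 0.45 for C7-C8 at the transition state and a bond order of 0.42 for C7-C2. C7-C8 stands at 52% of its change in bond order, and C7-C2 stands at 44% of its change in bond order. On average the two forming and breaking bonds stand at 48% of their change in bond order. As for the look of the transition state, the blind forecast that the transition state would be central holds: the saddle point is central. C7-C2 at the transition state, 1.89 Å, and C7-C8, 1.88 Å, are about the same. The vibration that carries the group across tells the same kind of thing: C7-C2 makes up 50% of the stretching of the two forming and breaking bonds in the imaginary mode, and C7-C8 makes up 50% of the stretching of the two forming and breaking bonds in the imaginary mode. Inside the ring, the saddle point carries a bond order of 1.28 for C8-C4 at the transition state and a bond order of 1.34 for C6-C5. Beside them stand a bond order of 1.31 for C2-C6 and a bond order of 1.50 for C5-C4. Along the path the bonds change in one stage.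

That leaves the energy of the move. What follows is electronic energy at ωB97M-V/def2-TZVP on geometries from B3LYP-D3(BJ)/def2-SVP in the gas phase wherever nothing else is named, with each barrier counted from the reactant at its lowest located minimum. For the whole step the calculation has a -5.4 kcal/mol reaction energy in electronic energy between the separate, relaxed molecules of the two sides at ωB97M-V/def2-TZVP//B3LYP-D3(BJ)/def2-SVP in the gas phase. A chemist choosing a reaction medium will ask about the surroundings as well. Going from the gas phase to the SMD (solvation model based on density) continuum model of toluene at B3LYP-D3(BJ)/def2-SVP, in electronic energy, moves the barrier, counted from the reactant at its lowest located minimum, by 0.3 kcal/mol, which counts as about the same. Going from the gas phase to the SMD (solvation model based on density) continuum model of acetonitrile at B3LYP-D3(BJ)/def2-SVP, in electronic energy, moves the barrier, counted from the reactant at its lowest located minimum, by 0.6 kcal/mol, which counts as about the same. Back to the isolated molecule, where five ways of computing the barrier are on hand. On the geometries optimised at B3LYP-D3(BJ)/def2-SVP, the saddle point's and those of the minima on both sides, the barrier in electronic energy above the reactant at its lowest located minimum in the gas phase comes to 26.5 kcal/mol at B3LYP-D3(BJ)/def2-SVP, 26.9 kcal/mol at B3LYP-D3(BJ)/6-31G(d), 27.5 kcal/mol at B3LYP-D3(BJ)/def2-TZVP, 28.0 kcal/mol at M06-2X/6-311+G(d,p) and 29.4 kcal/mol at ωB97M-V/def2-TZVP. The blind forecast of 28.0 kcal/mol for the barrier in electronic energy above the reactant at its lowest located minimum at ωB97M-V/def2-TZVP//B3LYP-D3(BJ)/def2-SVP in the gas phase lies 1.4 kcal/mol under the calculated value and counts as a hit.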